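`C/[CH:7]=[C:8](\C)[NH:1][C:6](O)=[CH2:9]`

Which bonds have to change before anything can be said about a barrier? C9-H7 forms, H7-C7 breaks and N1-C8 breaks. The starting molecule is `C/[CH:7]=[C:8](\C)[NH:1][C:6](O)=[CH2:9]`. In it N1 links two alkene units: on one side C8, doubly bonded to C7, which carries H7; on the other side C6, which bears the hydroxyl group and the terminal methylene C9. The hydrogen H7 travels from C7 to C9. C8-C7 rises to a triple bond, C6-N1 rises to a double bond, and C9-C6 drops to a single bond. What leaves is the alkyne `CC#CC`, and what stays is `[H]/N=C(/C)O`. At the saddle point the reacting atoms form a ring of six atoms.

What has to be fixed before an energy means anything? The convention: what follows is electronic energy at B3LYP-D3(BJ)/def2-SVP in the gas phase wherever nothing else is named, with each barrier counted from the minimum at the reactant end of the path. The saddle point and the minima on both sides of it were optimised at B3LYP-D3(BJ)/def2-SVP; every other level is a single point on those structures.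

How firmly does the barrier depend on the level that is named with it? What does the dispersion term contribute? And what does each of the two other levels with their own basis set do?

The dispersion question comes first: at B3LYP-D3(BJ)/def2-SVP, in electronic energy, the D3(BJ) dispersion term moves the barrier, counted from the minimum at the reactant end of the path, by 0.1 kcal/mol, which counts as about the same.

Next the sceptic asks about a change of level proper. The calculation finds that going from B3LYP-D3(BJ)/def2-SVP to M06-2X/def2-TZVP//B3LYP-D3(BJ)/def2-SVP, in electronic energy in the gas phase, raises the barrier, counted from the minimum at the reactant end of the path, by 2.9 kcal/mol.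

One level remains to be asked about. Here going from B3LYP-D3(BJ)/def2-SVP to ωB97M-V/def2-TZVP//B3LYP-D3(BJ)/def2-SVP, in electronic energy in the gas phase, raises the barrier, counted from the minimum at the reactant end of the path, by 2.5 kcal/mol.

With the shifts told, how high is the barrier itself under each name? For this fragmentation, the barrier in electronic energy above the minimum at the reactant end of the path in the gas phase, always with the saddle point and the minima on both sides as optimised at B3LYP-D3(BJ)/def2-SVP, comes to 60.0 kcal/mol at B3LYP-D3(BJ)/def2-SVP, 59.8 kcal/mol at B3LYP/def2-SVP, 62.9 kcal/mol at M06-2X/def2-TZVP and 62.5 kcal/mol at ωB97M-V/def2-TZVP.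

What does the step cost between its two ends? At the geometry's own level the computation yields a reaction energy in electronic energy between the minima at the two ends of the path at B3LYP-D3(BJ)/def2-SVP in the gas phase that comes to 20.0 kcal/mol. With the dispersion term left out there is a reaction energy in electronic energy between the minima at the two ends of the path at B3LYP/def2-SVP//B3LYP-D3(BJ)/def2-SVP in the gas phase that comes to 18.6 kcal/mol. The third level returns a reaction energy in electronic energy between the minima at the two ends of the path at M06-2X/def2-TZVP//B3LYP-D3(BJ)/def2-SVP in the gas phase that comes to 15.9 kcal/mol. The fourth level has a reaction energy in electronic energy between the minima at the two ends of the path at ωB97M-V/def2-TZVP//B3LYP-D3(BJ)/def2-SVP in the gas phase that comes to 16.1 kcal/mol.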